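What sits at the reacting atoms? Read it off the drawing: `CC(=O)O[CH2:8][C:6]1([N+:7](=[O:4])[O-:1])CCCCC1>>CC(=O)O[CH:8]=[C:6]1CCCCC1.[N:7](=[O:4])[OH:1]`. The step drawn here, read from left to right, is a five-centre loss of nitrous acid from a nitroalkane.

The reactant, `CC(=O)O[CH2:8][C:6]1([N+:7](=[O:4])[O-:1])CCCCC1`, has a saturated ring of six carbons. Ring carbon C6 bears the nitro group, through C6-N7, and also C8, a methylene carbon that carries the acetate oxygen. One of the two hydrogens on C8 is H8. And the nitro group? Its nitrogen N7 has a formal positive charge, its oxygen O1 a formal negative charge, and O4 is the doubly bonded oxygen. What is gone on the product side? C6-N7 breaks, and the nitro group leaves the ring; C8-H8 breaks too. What is new? H8-O1 forms: H8 passes from C8 to O1. You also see that C8-C6 rises to a double bond. Two molecules stand on the right. One is `CC(=O)O[CH:8]=[C:6]1CCCCC1`, an enol acetate, with the acetate oxygen on the alkene carbon C8 and the ring at the other end of that double bond. The other is `O=NO`, nitrous acid, a neutral molecule with no formal charges.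

Electronic energies in the gas phase are used throughout; one set of geometries, optimised at B3LYP-D3(BJ)/def2-SVP, serves both levels; reaction energies are differences between the separate, relaxed molecules of the two sides. This step's reaction energy reads 18.3 kcal/mol at B3LYP/def2-SVP and 25.7 kcal/mol at B3LYP-D3(BJ)/def2-SVP, a shift of +7.4 kcal/mol. Among the 66 steps counted for this class, shifts run from +3.8 kcal/mol to +6.8 kcal/mol in eight cases of ten, with a median of +4.7 kcal/mol; among those counted, this step lies over that span. On a further step of the class, add 4.7 kcal/mol to the value at B3LYP/def2-SVP, and the result estimates its reaction energy at B3LYP-D3(BJ)/def2-SVP, allowing 2.1 kcal/mol, that span's farthest reach from its median; the margin tells how well the one level can stand in for the other in this class, not how accurate either is. Worked on this step, 18.3 kcal/mol plus 4.7 kcal/mol makes 23.0 kcal/mol; at B3LYP-D3(BJ)/def2-SVP the calculation gives 25.7 kcal/mol; the difference, 2.7 kcal/mol, is outside the margin.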